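`Fc1c(F)c(F)c([N:1]=[N+:8]=[N-:2])c(F)c1F.O=[N+]([O-])[C:7]1=[CH:4]CCC1`

The case discussed here pairs an azide with a cyclic alkene. In the azide, N1 carries the pentafluorophenyl ring, N8 is the central atom of the chain, and N2 is the terminal atom, with no substituent. The alkene is a ring of five carbons with a nitro group on it. C7 is the carbon that bears this nitro group, while its double-bond partner C4 bears a single hydrogen. The reaction as drawn is `Fc1c(F)c(F)c([N:1]=[N+:8]=[N-:2])c(F)c1F.O=[N+]([O-])[C:7]1=[CH:4]CCC1>>O=[N+]([O-])[C@:7]12CCC[C@H:4]1[N:1](c1c(F)c(F)c(F)c(F)c1F)[N:8]=[N:2]2`. The step drawn here, read from left to right, is a 1,3-dipolar cycloaddition of an azide to an alkene.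

Two bonds form, N1-C4 and N2-C7, so the nitrogen bearing the aryl ring ends up on the carbon bearing hydrogen, and the terminal nitrogen ends up on the carbon bearing the nitro group. C4-C7 drops to a single bond, and so does N1-N8. The product holds a new ring of five atoms, three nitrogens and two carbons, fused to the carbocycle. What the drawing leaves open is the course of the step along its path, and the discussion turns to that now.

The setting, unless another is named: electronic energy, B3LYP-D3(BJ)/def2-SVP, the gas phase, with a barrier measured from the complex of the two partners. The charges are IAO charges and the bond orders are of Wiberg's kind, in the IAO basis. The atoms to watch are N1 with C4 and N2 with C7. 4% of the way along the stretch of the path in which the bonds change, the electronic energy at B3LYP-D3(BJ)/def2-SVP in the gas phase lies 12.0 kcal/mol above the complex of the two partners; N1-C4 measures 2.45 Å (bond order 0.07), N2-C7 measures 2.61 Å (0.04).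

The next matter is the saddle point between these atoms and the new ring. Where does the transition state lie? 43% of the stretch of the path in which the bonds change lies before the transition state. How high is that saddle point? The calculation gives a barrier of 20.2 kcal/mol above the complex of the two partners, in electronic energy at B3LYP-D3(BJ)/def2-SVP in the gas phase. Beside it stands a barrier of 21.9 kcal/mol above the complex of the two partners, in electronic energy at ωB97M-V/def2-TZVP//B3LYP-D3(BJ)/def2-SVP in the gas phase.

How far have the two forming bonds come at the transition state? At the transition state the two forming bonds stand, on average, at 34% of their change in bond order; under 40% counts as early and over 60% as late, so it is early; the per cent of the stretch measures something else, the place on the way. Is either of the two new bonds further along there? N1-C4 and N2-C7 are about equally far along at the transition state. Across the whole path, do N1-C4 and N2-C7 change together or one after the other? Along the path N1-C4 and N2-C7 change together. Along the path the bonds change in one stage. N1-C4 reaches half of its change at 54% of the stretch of the path in which the bonds change, and N2-C7 reaches half of its change at 57% of that stretch.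

Beyond the saddle point, N1-C4 and N2-C7 remain the bonds to read. 77% of the way along the stretch of the path in which the bonds change, the electronic energy at B3LYP-D3(BJ)/def2-SVP in the gas phase lies 6.7 kcal/mol above the complex of the two partners; N1-C4 measures 1.77 Å (bond order 0.73), N2-C7 measures 1.80 Å (0.72). From the point at 77% of that stretch the energy has 23.4 kcal/mol yet to fall to the minimum at the product end of the path. The step comes with a -16.7 kcal/mol reaction energy between the minima at the two ends of the path, in electronic energy at B3LYP-D3(BJ)/def2-SVP in the gas phase. With the geometries unchanged, a better level, ωB97M-V/def2-TZVP, gives this step a reaction energy of -24.3 kcal/mol.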